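`C1CO[C@H](C[C:4](C[C@@H]2COCCO2)=[O:5])CO1.[RuH2:1]<-1<-2(<-[NH:6](CC[P]2(C(C)C)C(C)C)CC[P]1(C(C)C)C(C)C)<-[C-]#[O+]`

The organic partner in this case is a ketone, with O5 on C4 and a methylene arm on each side of C4 that ends in a cyclic diether, and it lies beside a ruthenium complex with no bond to the metal in the drawing: `C1CO[C@H](C[C:4](C[C@@H]2COCCO2)=[O:5])CO1.[RuH2:1]<-1<-2(<-[NH:6](CC[P]2(C(C)C)C(C)C)CC[P]1(C(C)C)C(C)C)<-[C-]#[O+]>>C1CO[C@H](C[CH:4](C[C@@H]2COCCO2)[O-:5])CO1.[RuH+:1]<-1<-2(<-[C-]#[O+])<-[NH:6](CC[P]1(C(C)C)C(C)C)CC[P]2(C(C)C)C(C)C`. The two drawn molecules make up a single complex at the start. The coordinates and energies were obtained with the neural network potential OrbMol v2. In the starting complex Ru1 bears carbon monoxide and an amine pincer with two diisopropylphosphino arms, and the metal also holds H1 and a further hydride, while H6 sits on N6 of the pincer. As drawn, the step is a hydride transfer from ruthenium to a carbonyl carbon, which gives an ion pair. In the drawing C4-H1 forms while Ru1-H1 breaks.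

The forecaster had the structures, the type of step, the method and a remark on the start, and no number. The forecaster judged the bond from Ru1 to H1 long and weak from the outset, with the other hydride across the metal, and it took H1 to be unusually hydridic. It reasoned that carbon monoxide withdrew some density yet left the metal rich enough to deliver H1. It expected H6 to hold O5 by a hydrogen bond, polarising the carbonyl and easing the growing negative charge, which made the transfer outer-sphere, with no need for the ketone to attach to the metal. The forecaster rated the ketone a moderate electrophile and judged that its branched arms added some hindrance at C4. It regarded the gas phase as the main penalty, with charge separating unscreened, but reasoned that H6 and electrostatic attraction would keep the alkoxide tight against the cationic metal fragment. It therefore expected a mildly uphill step and, from that, a somewhat late saddle point.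

The energies come first. OrbMol v2 imitates ωB97M-V/def2-TZVPD, and a small network taught at that level on similar steps corrected its electronic energies. The electronic energies include no zero-point energy, and a hydrogen moves in this step. The measure is gas-phase electronic energy, from the starting form. The step passes through a saddle point 10.2 kcal/mol above the start. One conformer and arrangement of the partners was followed, and a lower one may exist. The guess for the barrier, 12.0 kcal/mol, ended up 1.8 kcal/mol too high. Counted from the start, the final form is 7.4 kcal/mol higher, and the guess for end minus start, 6.0 kcal/mol, ended up 1.4 kcal/mol too low. The profile then leaves 2.8 kcal/mol for the reverse step. In one direction, forward or back, the barrier is near the error of the method.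

The geometry turns on the moving hydrogen and on the contact between the amine and the carbonyl. How far has H1 travelled from Ru1 toward C4? At the top of the barrier C4-H1 reads 1.62 Å, and Ru1-H1 comes to 1.78 Å at the top of the barrier. At the top of the barrier the angle Ru1-H1-C4 comes to 147°. How did the forecast place this hydrogen? On C4-H1 in the transition state the forecaster gave 1.55 Å, which is 0.07 Å too short, and on Ru1-H1 in the transition state the forecaster named 1.87 Å, which is 0.09 Å too long. What holds O5 as the hydride arrives? At the top of the barrier O5···H6 comes to 1.88 Å, and the angle N6-H6-O5 measures 145° at the top of the barrier. At the top of the barrier N6-H6 reads 1.03 Å. What of the carbonyl and the amine on the metal? At the top of the barrier O5-C4 stands at 1.25 Å, and Ru1-N6 measures 2.16 Å at the top of the barrier. Where does the path finish? The step ends at an ion pair, in which O5 is held by H6 on N6. At the end H1 still bridges to Ru1, although the drawing gives no bond. Bond lengths at the start and the end are left out, as too few were checked.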